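`C/[C:9](=[CH:7]/[C:6](C(F)(F)F)=[O:2])[O:4][C:3](=O)c1c(F)c(F)c(F)c(F)c1F>>C[C:9](/[CH:7]=[C:6](/C(F)(F)F)[O:2][C:3](=O)c1c(F)c(F)c(F)c(F)c1F)=[O:4]`

`CC(C)(C)[C:3](=O)[O:4]/[C:9](C)=[CH:7]\[C:6](C(F)(F)F)=[O:2]>>CC(C)(C)[C:3](=O)[O:2]/[C:6](C(F)(F)F)=[CH:7]\[C:9](C)=[O:4]`

Each of the two reactions drawn here, read from left to right, is a 1,5-shift of an acyl group between the two oxygens of an enol ester of a 1,3-dicarbonyl compound.

Common to the pentafluorophenyl member and the tert-butyl member is a chain of five atoms: O4, C9, C7, C6 and O2. In each reactant, O4 is the ester oxygen that links C9 to the carbonyl carbon C3. C9 carries a methyl group and is doubly bonded to C7, which bears one hydrogen. C6 carries a trifluoromethyl group and holds O2 as a ketone oxygen. In both members, O2-C3 forms and O4-C3 breaks, and the oxygen doubly bonded to C3 stays in place. Along the chain, C6-C7 rises to a double bond and so does C9-O4, while O2-C6 drops to a single bond and so does C7-C9. The one group that differs stands on C3: in the pentafluorophenyl member it is a benzene ring with fluorine on all five free ring carbons, and in the tert-butyl member it is a carbon bearing three methyl groups. This group therefore sits directly on the atom that gains one bond and loses another. Each product is a methyl ketone at C9, with O4 as its carbonyl oxygen, and an enol ester at C6, where O2 links C6 to the acyl group and the trifluoromethyl group stays on the same carbon.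

Electronic energy and the level B3LYP-D3(BJ)/def2-SVP hold for every barrier here; gaps of 1.0 kcal/mol or less are left uncalled; the zero of both barriers is the reactant at its lowest located minimum; no structure is optimised anew in the solvent model: the geometries are the gas-phase ones.

The barriers in the gas phase are 14.0 kcal/mol for the pentafluorophenyl member and 12.2 kcal/mol for the tert-butyl member: the tert-butyl member has the lower one, by 1.8 kcal/mol.

For the pentafluorophenyl member the barrier in a conductor-like polarizable continuum model of toluene is 14.4 kcal/mol, for the tert-butyl member it is 12.9 kcal/mol; between the two lies a gap of 1.5 kcal/mol, the tert-butyl member being the lower.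

The pentafluorophenyl member's barrier moves by +0.4 kcal/mol from the gas phase to the conductor-like model of toluene, the tert-butyl member's by +0.7 kcal/mol; with its sign, as the tert-butyl member's barrier less the pentafluorophenyl member's, the gap reads -1.8 kcal/mol and then -1.5 kcal/mol: a move of 0.3 kcal/mol.

For the 311 pairs counted in this class, which 235 reactions make up, the same change of medium moves a barrier by 0.3 kcal/mol in the median and a pair's gap by 0.2 kcal/mol, sizes without sign; eight of ten gaps move by 0.5 kcal/mol or less; counted over the 175 pairs whose gap is called in the gas phase: the same order in the conductor-like model of toluene in 158, the other order in none, too close to call in 17; the count holds this pair too.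

As for a further pair of this class, the estimate of the gap in the conductor-like model of toluene is the gap in the gas phase, to within 0.5 kcal/mol in eight cases of ten; a barrier by itself moves by 0.3 kcal/mol in the median, more than a gap (0.2 kcal/mol) but less than twice as far; how true the continuum model is lies outside these numbers.

With 0.3 kcal/mol, the move of this pair's gap lies within the 0.5 kcal/mol that eight of ten keep; and the order stands: the lower barrier is the tert-butyl member's in the gas phase and in the conductor-like model of toluene.

How often such an estimate holds was counted on some computed cases of the class; for further cases it may hold less often.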